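`C[C:6](C)=[N+:2]=[N-:3].Fc1cc(F)cc(C[C:5]#[CH:1])c1`

Two new bonds have to be made, C6-C5 and N3-C1, in the step `C[C:6](C)=[N+:2]=[N-:3].Fc1cc(F)cc(C[C:5]#[CH:1])c1>>C[C:6]1(C)[N:2]=[N:3][CH:1]=[C:5]1Cc1cc(F)cc(F)c1`. As drawn, from left to right, this step is a 1,3-dipolar cycloaddition of a diazo compound to an alkyne. The drawn structures show what each atom brings. In the diazo compound `C[C:6](C)=[N+:2]=[N-:3]`, C6 carries two methyl groups and is bonded to N2, and N2 is bonded to the terminal nitrogen N3. In the alkyne `[CH:1]#[C:5]Cc1cc(F)cc(F)c1`, C1 is the terminal carbon and carries a hydrogen, while C5 carries the methylene group that links the triple bond to a difluorophenyl ring. C6 and N3 stand at the two ends of the chain of three atoms C6, N2 and N3; C1 and C5 are the two carbons of the triple bond. The drawn product `C[C:6]1(C)[N:2]=[N:3][CH:1]=[C:5]1Cc1cc(F)cc(F)c1` holds a ring of five atoms. In that ring C6 is bonded to N2 and to C5, and C1 is bonded to N3 and to C5. C6 keeps both methyl groups, C5 keeps the methylene group and C1 keeps its hydrogen. C6-N2 drops to a single bond. C5-C1 is a triple bond in the alkyne and a double bond in the ring.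

The drawings leave three matters open: the place of the transition state, the height of the barrier and the progress of the forming bonds there. Answering them takes an energy profile and bond orders. Here the level is B3LYP-D3(BJ)/def2-SVP in the gas phase, energies are told in electronic energy and a barrier is measured from the complex of the two partners, save where something else is named. By bond order is meant the Wiberg bond order in the IAO basis. Along the path the bonds change in one stage.

Where does the transition state lie? The transition state comes at 33% of the stretch of the path in which the bonds change. The atoms to look at there are C6 and C5, and N3 and C1. Once 33% of the stretch of the path in which the bonds change lies behind, the electronic energy at B3LYP-D3(BJ)/def2-SVP in the gas phase has come to 17.8 kcal/mol above the complex of the two partners; C6-C5 measures 2.32 Å (bond order 0.27), N3-C1 measures 2.27 Å (0.27). How high is the barrier of this step? The calculation gives a 17.8 kcal/mol barrier in electronic energy above the complex of the two partners at B3LYP-D3(BJ)/def2-SVP in the gas phase. Beside it stands a 19.0 kcal/mol barrier in electronic energy above the complex of the two partners at ωB97M-V/def2-TZVP//B3LYP-D3(BJ)/def2-SVP in the gas phase. How much of their change have the forming bonds made at this point? The two forming bonds have made 26% of their change in bond order at the transition state, on average: by that measure (under 40% early, over 60% late) it is early; where it lies on the way, in per cent of the stretch, is another measure.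

The path then passes the transition state. The atoms to look at stay C6 with C5 and N3 with C1. Once 74% of the stretch of the path in which the bonds change lies behind, the electronic energy at B3LYP-D3(BJ)/def2-SVP in the gas phase has come to 12.2 kcal/mol below the complex of the two partners; C6-C5 measures 1.82 Å (bond order 0.82), N3-C1 measures 1.84 Å (0.78). At 74% of that stretch the path is not yet at its end: the energy there lies 36.9 kcal/mol above the minimum at the product end of the path. The step has a -49.1 kcal/mol reaction energy in electronic energy between the minima at the two ends of the path at B3LYP-D3(BJ)/def2-SVP in the gas phase.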